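How high is the barrier of this step, and how long are the two changing bonds at its transition state: `O=C(NC)[C@@H](C(C)C)[N:7](CCC[CH2:9][Br:3])Cc1ccc(cc1)OCc1ccccc1>>[CH2:9]1CCC[N+:7]1(Cc1ccc(cc1)OCc1ccccc1)[C@@H](C(=O)NC)C(C)C.[Br-:3]`?

Let us take it patiently, beginning with what the forecaster could see, and what not. It saw the structures, the bonds that change, the level and the medium, and it saw no number of the calculation. The change drawn is a displacement of bromide by an amine of the same chain, which closes a ring. Read the drawing with care. In the reactant, N7 carries three carbon groups: the branched carbon next to the amide, a substituted benzyl group, and a four-carbon chain whose end, C9, holds Br3. N7-C9 forms and C9-Br3 breaks. The drawn product has a five-membered ring with a positive nitrogen, next to a bromide ion.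

Now follow the forecaster's reasoning. The forecaster reasoned that a neutral molecule would be turning into a cation and an anion in the gas phase, and that this separation of charge would push the barrier up. It reasoned that the tether would keep nitrogen, carbon and bromine from lining up perfectly. It assumed a further cost at N7 as this nitrogen became four-coordinate. The forecaster thought the amide would slightly weaken N7 as a nucleophile. It argued that the amide's nitrogen-hydrogen bond could lean toward the departing bromide and ease the developing negative charge. The forecaster judged that this contact, the polarizable aromatic rings and the attraction within the ion pair should lower the barrier noticeably. For the geometry, it reasoned that the bromide would have to be pulled well away before the new bond paid off, so C9-Br3 should be strongly stretched and N7-C9 should be well developed.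

Now to the calculation. A neural network potential named OrbMol v2 provided both geometries and energies. Throughout, numbers mean gas-phase electronic energy, measured from the starting minimum. For the overall energy balance, this step shows a reaction energy of -3.6 kcal/mol between the path's two minima, with the products still together as an ion pair. The climb comes out as a 26.5 kcal/mol barrier. The blind forecast of 23.0 kcal/mol for the barrier lies 3.5 kcal/mol under the calculated value. The path started from one starting conformer.

Next come the two bonds, and a word on the measure of their strength: GFN2-xTB supplied the Wiberg bond orders. Take the breaking bond. The reactant has C9-Br3 of length 1.95 Å at the path's reactant end, and the saddle point has C9-Br3 at 2.50 Å at the saddle point. The guess of 2.58 Å for C9-Br3 is 0.08 Å longer than the calculated value. The same structure has C9-Br3 with a bond order of 0.55.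

Now for the bond that forms. The saddle point has N7-C9 with a bond order of 0.32. The product has N7-C9 measuring 1.53 Å at the end of the path, and the saddle point has N7-C9 at 2.07 Å in the transition structure. The forecast of 2.05 Å for N7-C9 is 0.02 Å shorter than the calculated value. The potential was trained to match ωB97M-V in def2-TZVPD.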